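Which bonds change when this azide and this alkene join, and what stands at each reacting atom? In `COC(=O)[N:1]=[N+:7]=[N-:6].CNC(=O)[CH:2]=[CH2:5]>>CNC(=O)[C@@H:2]1[N:1](C(=O)OC)[N:7]=[N:6][CH2:5]1`, a methoxycarbonyl group sits on N1, the azide nitrogen bonded to a carbonyl carbon, and a methylamide group sits on C2 through its carbonyl carbon. C5 is the methylene end of the alkene, double-bonded to C2. N7 is the central nitrogen of the azide, drawn with a formal positive charge, and N6 is its terminal nitrogen, drawn with a formal negative charge. As drawn, from left to right, this step is a 1,3-dipolar cycloaddition of an azide to an alkene. Two bonds form, N1-C2 and N6-C5, and N1, N7, N6, C5 and C2 close a five-membered ring. C2-C5 and N1-N7 each drop to a single bond. The formal charges on N7 and N6 are gone from the product. N1 there carries three bonds, to C2, to N7 and to the carbonyl carbon of the methoxycarbonyl group. C2 carries the methylamide group, N1, C5 and one hydrogen, and it is a stereocentre, drawn with one configuration. One level serves throughout, B3LYP-D3(BJ)/def2-SVP, and the energies are electronic; no structure was relaxed in a solvent model: each such model acts on the gas-phase geometries as they are; each barrier stands above the separated molecules. For this step a barrier of 13.0 kcal/mol in a conductor-like polarizable continuum model of acetonitrile stands beside one of 11.2 kcal/mol in the SMD (solvation model based on density) continuum model of acetonitrile: the change of model shifts the barrier by -1.8 kcal/mol. Taking the 647 counted steps of the class together, the median shift of the barrier is -1.4 kcal/mol; eight of ten lie between -1.7 kcal/mol and -1.0 kcal/mol; this step is one of the counted; it lies below that span. When a further step of the class is taken up, the estimate of the barrier in the SMD model of acetonitrile is the value in the conductor-like model of acetonitrile less 1.4 kcal/mol, in most cases within 0.4 kcal/mol, the span's greatest distance from the median; the margin is on the shift alone, not on how true either model is. With this step's own numbers the rule reads 13.0 kcal/mol less 1.4 kcal/mol, or 11.6 kcal/mol, and the calculation in the SMD model of acetonitrile has 11.2 kcal/mol, and that leaves 0.4 kcal/mol, inside the margin; the barrier in the conductor-like model of acetonitrile, left as it is, lies 1.8 kcal/mol from the value computed in the SMD model of acetonitrile; a step past the span's end nearer the median may still be inside the margin, which goes by the longer side.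

How often such an estimate holds was counted on some computed cases of the class; for further cases it may hold less often.

On the same geometries the more reliable ωB97M-V/def2-TZVP puts this step's gas-phase barrier 8.4 kcal/mol higher than B3LYP-D3(BJ)/def2-SVP does.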